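What is the barrier of the step below, and which number does that word name? In `O=c1o[cH:7][cH:3][cH:8][c:1]1F`, C1 carries the fluorine and stands next to the ring carbonyl carbon, while C7 carries a hydrogen and is bonded to the ring oxygen. In `C[C:6]#[C:2]c1ccccc1`, C2 carries the phenyl group and C6 carries the methyl group. The reaction as drawn is `O=c1o[cH:7][cH:3][cH:8][c:1]1F.C[C:6]#[C:2]c1ccccc1>>C[C:6]1=[C:2](c2ccccc2)[C@@H:7]2OC(=O)[C@@:1]1(F)[CH:8]=[CH:3]2`. The step drawn here, read from left to right, is a Diels-Alder reaction of a 2-pyrone with an alkyne. The bonds C1-C6 and C7-C2 form. C8-C3 rises to a double bond. C1-C8 drops to a single bond, and so does C3-C7, while C2-C6 drops from a triple to a double bond. In the product the ring oxygen and the carbonyl group span a new six-membered ring as a lactone bridge.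

From these structures the forecaster reasoned that the ring would give up part of its delocalization. The forecaster judged the alkyne internal and unactivated, and it judged neither molecule strongly polarized toward the other. The forecaster expected a tightly organized arrangement around the two substituted alkyne carbons. The forecaster thought that these costs would add to the barrier. The forecaster reasoned that the new single bonds should make the step favourable. It thought that the lost delocalization and the bicyclic bridge should hold that gain down.

What follows is electronic energy at ωB97M-V/def2-TZVP on geometries from B3LYP-D3(BJ)/def2-SVP in the gas phase wherever nothing else is named, with each barrier counted from the separated molecules. The calculation assigns the step a barrier of 21.5 kcal/mol in electronic energy above the separated molecules at ωB97M-V/def2-TZVP//B3LYP-D3(BJ)/def2-SVP in the gas phase. The blind forecast of 30.0 kcal/mol for the barrier in electronic energy above the separated molecules at ωB97M-V/def2-TZVP//B3LYP-D3(BJ)/def2-SVP in the gas phase lies 8.5 kcal/mol over the calculated value.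

Zero-point energy is the first term to include, and the step then shows a barrier of 22.2 kcal/mol in electronic energy with zero-point energy above the separated molecules at ωB97M-V/def2-TZVP//B3LYP-D3(BJ)/def2-SVP in the gas phase. Going from electronic energy to electronic energy with zero-point energy at B3LYP-D3(BJ)/def2-SVP in the gas phase moves the barrier, counted from the separated molecules, by 0.7 kcal/mol, which counts as about the same. The enthalpy of activation is the heat content of the saddle point minus that of the separated molecules, with vibrational, rotational and translational energy counted on both sides. The saddle point stands at a barrier of 21.7 kcal/mol in enthalpy above the separated molecules at ωB97M-V/def2-TZVP//B3LYP-D3(BJ)/def2-SVP in the gas phase. Going from electronic energy to enthalpy at B3LYP-D3(BJ)/def2-SVP in the gas phase moves the barrier, counted from the separated molecules, by 0.2 kcal/mol, which counts as about the same. The harmonic treatment of free energy brings a barrier of 36.5 kcal/mol in free energy (harmonic, 1 atm) above the separated molecules at ωB97M-V/def2-TZVP//B3LYP-D3(BJ)/def2-SVP in the gas phase. Going from electronic energy to free energy (harmonic, 1 atm) at B3LYP-D3(BJ)/def2-SVP in the gas phase raises the barrier, counted from the separated molecules, by 15.0 kcal/mol. Treating the low modes separately brings a barrier of 36.8 kcal/mol in free energy (low modes after Grimme, 1 atm) above the separated molecules at ωB97M-V/def2-TZVP//B3LYP-D3(BJ)/def2-SVP in the gas phase. The standard state comes last, and the harmonic treatment there delivers a barrier of 34.6 kcal/mol in free energy (harmonic, 1 M) above the separated molecules at ωB97M-V/def2-TZVP//B3LYP-D3(BJ)/def2-SVP in the gas phase. The low-mode treatment delivers a barrier of 34.9 kcal/mol in free energy (low modes after Grimme, 1 M) above the separated molecules at ωB97M-V/def2-TZVP//B3LYP-D3(BJ)/def2-SVP in the gas phase.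

The step leads on to the product. The path has a reaction energy of -31.3 kcal/mol in electronic energy between the minima at the two ends of the path at ωB97M-V/def2-TZVP//B3LYP-D3(BJ)/def2-SVP in the gas phase. It also has a reaction energy of -25.1 kcal/mol in electronic energy between the minima at the two ends of the path at B3LYP-D3(BJ)/def2-SVP in the gas phase. The two sides show a reaction energy of -39.7 kcal/mol in electronic energy between the separate, relaxed molecules of the two sides at ωB97M-V/def2-TZVP//B3LYP-D3(BJ)/def2-SVP in the gas phase. The blind forecast of -22.0 kcal/mol for the reaction energy in electronic energy between the separate, relaxed molecules of the two sides at ωB97M-V/def2-TZVP//B3LYP-D3(BJ)/def2-SVP in the gas phase lies 17.7 kcal/mol over the calculated value.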